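`C/[CH:6]=[CH:8]/[CH:2]=[CH2:9].FC(F)[CH:7]=[O:5]`

Which groups sit on or next to the reacting atoms? The diene `[CH2:9]=[CH:2]/[CH:8]=[CH:6]/C` carries a methyl group on C6, one end of its four-carbon chain, and its other end, C9, is an unsubstituted methylene. The second molecule in each member is an aldehyde, with O5 as its carbonyl oxygen, and on its carbonyl carbon C7 stands the group that varies. Drawn with its labels for the difluoromethyl member, the reaction is `C/[CH:6]=[CH:8]/[CH:2]=[CH2:9].FC(F)[CH:7]=[O:5]>>C[C@@H:6]1[CH:8]=[CH:2][CH2:9][C@@H:7](C(F)F)[O:5]1`.

Which bonds change? In all four members two bonds form: C9-C7 and C6-O5. At the transition state the reacting atoms form a ring of six atoms. As drawn, C7-O5 drops to a single bond, C9-C2 and C8-C6 drop to single bonds, and C2-C8 rises to a double bond. The drawn product is a ring of one oxygen and five carbons, with the methyl group on C6 and the varied group on C7.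

What differs, and how close to the reacting atoms does it sit? In each member the varied group is joined to C7 through one carbon, and the difference lies on that carbon. In `[O:5]=[CH:7]C(F)F` it bears two fluorines. In `COC([CH:7]=[O:5])OC` and `[O:5]=[CH:7]C1OCCO1` it bears two oxygens: those of two separate methoxy groups in the dimethoxymethyl member, and those of a five-membered ring in the 1,3-dioxolan-2-yl member. In `CC(=O)OC[CH:7]=[O:5]` it bears one oxygen, and that oxygen carries the acetyl carbonyl. As drawn, the members fall into three kinds: two fluorines, two oxygens or one oxygen on the carbon next to C7.

What would one guess from these drawings alone? The forecaster reasoned that the barrier would depend on how low the carbonyl could bring its empty orbital. It expected that any group pulling electron density away from the carbonyl would lower the barrier. The forecaster judged the two fluorines to be the strongest pull of the set and expected the difluoromethyl member to have the lowest barrier. The forecaster expected the two oxygens of the next pair to pull well but less than two fluorines. The forecaster expected the compact 1,3-dioxolan-2-yl ring to keep the carbonyl exposed. It expected the freely rotating arms of the dimethoxymethyl group to get in the way around C7, and it guessed a barrier a little above that of the 1,3-dioxolan-2-yl member. The forecaster reasoned that the single oxygen and the methylene spacer of the acetoxymethyl group would give the weakest pull, and it guessed the highest barrier for that member.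

How high are the barriers in the calculation? The setting, unless another is named: electronic energy, ωB97M-V/def2-TZVP//B3LYP-D3(BJ)/def2-SVP, the gas phase, with a barrier measured from the separated molecules. The members are compared by their exo transition states, and the endo ones are left out. The blind forecast that the barriers would rise in the order the difluoromethyl member, the 1,3-dioxolan-2-yl member, the dimethoxymethyl member and the acetoxymethyl member holds as far as the calculation tells them apart: in rising order of the barrier in electronic energy above the separated molecules at ωB97M-V/def2-TZVP//B3LYP-D3(BJ)/def2-SVP in the gas phase: the difluoromethyl member, 16.4 kcal/mol, and the 1,3-dioxolan-2-yl member, 16.6 kcal/mol, about the same; the dimethoxymethyl member, 19.0 kcal/mol; the acetoxymethyl member, 22.6 kcal/mol. The four members span a range of 6.2 kcal/mol between the lowest and the highest value of the barrier in electronic energy above the separated molecules at ωB97M-V/def2-TZVP//B3LYP-D3(BJ)/def2-SVP in the gas phase in the series.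

Now the reaction energies. In rising order of the reaction energy in electronic energy between the separate, relaxed molecules of the two sides at ωB97M-V/def2-TZVP//B3LYP-D3(BJ)/def2-SVP in the gas phase: the difluoromethyl member, -34.2 kcal/mol; the 1,3-dioxolan-2-yl member, -32.7 kcal/mol; the dimethoxymethyl member, -31.3 kcal/mol; the acetoxymethyl member, -29.0 kcal/mol. Does the reaction energy go along with the barrier here? Among the four members, in every pair that differs in both, the lower barrier in electronic energy above the separated molecules at ωB97M-V/def2-TZVP//B3LYP-D3(BJ)/def2-SVP in the gas phase goes with the lower reaction energy between the separate, relaxed molecules of the two sides.

How far have the two new bonds come at the transition state? By bond order is meant the Wiberg bond order in the IAO basis, by charge the IAO charge, at B3LYP-D3(BJ)/def2-SVP. C9-C7 stands at 46% of its change in bond order at the transition state of the difluoromethyl member, and C6-O5 stands at 30% of its change in bond order. C9-C7 is further along than C6-O5 at the transition state of the difluoromethyl member. Next comes the dimethoxymethyl member: C9-C7 stands at 46% of its change in bond order at the transition state of the dimethoxymethyl member, and C6-O5 stands at 33% of its change in bond order. Turning to the 1,3-dioxolan-2-yl member, C9-C7 stands at 48% of its change in bond order at the transition state of the 1,3-dioxolan-2-yl member, and C6-O5 stands at 31% of its change in bond order. At the transition state of the 1,3-dioxolan-2-yl member, C6-O5 is less advanced than C9-C7. For the acetoxymethyl member, C9-C7 stands at 47% of its change in bond order at the transition state of the acetoxymethyl member, and C6-O5 stands at 33% of its change in bond order.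

What distance does the new carbon-oxygen bond span at the saddle point? The optimised structures have C6-O5 measuring 2.12 Å at the transition state of the difluoromethyl member and C6-O5 measuring 2.07 Å at the transition state of the dimethoxymethyl member. Beside them stand C6-O5 measuring 2.10 Å at the transition state of the 1,3-dioxolan-2-yl member and C6-O5 measuring 2.07 Å at the transition state of the acetoxymethyl member.

What charge does the carbonyl carbon carry at that point? The calculation finds C7 with a charge of 0.12 e at the transition state of the difluoromethyl member and C7 with a charge of 0.14 e at the transition state of the dimethoxymethyl member. With them go C7 with a charge of 0.13 e at the transition state of the 1,3-dioxolan-2-yl member and C7 with a charge of 0.16 e at the transition state of the acetoxymethyl member.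

Where on the path does each saddle point stand? The transition state of the difluoromethyl member is early, and the transition state of the dimethoxymethyl member is early. The transition state of the 1,3-dioxolan-2-yl member is early, and the transition state of the acetoxymethyl member is central.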